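`C[C:1]1(C)[CH:6]=[CH:7][C:9](c2ccc(C#N)cc2)=[CH:2][S:3]1>>C[C:1](C)=[CH:6]/[CH:7]=[C:9](/c1ccc(C#N)cc1)[CH:2]=[S:3]`

`CC[C:9]1=[CH:2][S:3][C:1](C)(C)[CH:6]=[CH:7]1>>CC/[C:9]([CH:2]=[S:3])=[CH:7]/[CH:6]=[C:1](C)C`

The pair shown is made of two reactions of a single class: from left to right as drawn, a six-electron ring opening of a 2H-thiopyran, in which the bond from sulfur to the saturated ring carbon breaks, to an open-chain thiocarbonyl compound with a cis middle double bond each time.

The 4-cyanophenyl member and the ethyl member share one skeleton: each has on its left-hand side a ring of six atoms, five carbons and one sulfur. In both, the saturated ring carbon C1 carries two methyl groups and is bonded to S3 and C6. C6 and C7 are joined by a double bond, as are C9 and C2, and C2 is bonded to S3. The right-hand side of each reaction is an open chain with S3 at one end and C1, with its two methyl groups, at the other. S3-C1 breaks, and the ring is gone with it. S3-C2, C1-C6 and C7-C9 each rises to a double bond. C6-C7 and C9-C2 each drops to a single bond.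

The one group that is changed stands on C9: a 4-cyanophenyl group in the 4-cyanophenyl member, an ethyl group in the ethyl member. On both sides of each reaction it sits directly on C9, an atom whose bonds change. C2 lies between C9 and S3, and C7 and C6 lie between C9 and C1, so the group is on neither end of S3-C1. The cyano group stands at the position of the phenyl ring opposite the bond to C9.

The reaction energies compared are electronic ones, from the single level B3LYP-D3(BJ)/def2-SVP; a reaction energy is, for both members, the difference between the reactant and the product, each at its lowest located minimum, left-hand side subtracted from right-hand side; lower means further towards the negative; at 1.0 kcal/mol or less apart, two reaction energies are too close to call; the four numbers rest on the structures optimised in the gas phase.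

The reaction energies in the gas phase are 13.6 kcal/mol (the 4-cyanophenyl member) and 10.5 kcal/mol (the ethyl member): the ethyl member is lower in reaction energy by 3.1 kcal/mol.

The 4-cyanophenyl member's reaction energy in a conductor-like polarizable continuum model of acetonitrile amounts to 11.3 kcal/mol, the ethyl member's to 8.4 kcal/mol; the ethyl member's reaction energy is the lower of the two, by 2.9 kcal/mol.

Run the ethyl member's reaction forwards and the 4-cyanophenyl member's backwards, on paper: the energy of that exchange is the ethyl member's reaction energy less the 4-cyanophenyl member's.

The shifts from the gas phase to the conductor-like model of acetonitrile are -2.3 kcal/mol (the 4-cyanophenyl member) and -2.1 kcal/mol (the ethyl member); the difference reads -3.1 kcal/mol in the gas phase and -2.9 kcal/mol in the conductor-like model of acetonitrile and so changes by 0.2 kcal/mol.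

In this class, where 222 pairs of 205 reactions are counted, the median sizes are 1.5 kcal/mol for the shift of a reaction energy and 0.6 kcal/mol for the change of a difference; in eight pairs out of ten the change stays at 1.3 kcal/mol or less; a lower member can be named in the gas phase in 181 pairs: in the conductor-like model of acetonitrile the same member is lower in 173, the other in none, and the call is too close in 8; this pair was itself counted.

If a further pair from the class is to be judged, the difference in the gas phase is kept as the estimate in the conductor-like model of acetonitrile, with 1.3 kcal/mol either way covering eight cases out of ten; the ranking is kept in 173 of 181 ranked pairs; single reaction energies are shifted at least twice as much, 1.5 kcal/mol against 0.6 kcal/mol in the median; agreement between the two settings is counted; the accuracy of the continuum model is a separate matter.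

This pair's own difference changes by 0.2 kcal/mol between the two settings, within the rule's 1.3 kcal/mol; and the ethyl member keeps the lower reaction energy from the gas phase to the conductor-like model of acetonitrile.

How often such an estimate holds was counted on some computed cases of the class; for further cases it may hold less often.

On the same geometries the more reliable ωB97M-V/def2-TZVP gives gas-phase reaction energies of +19.5 kcal/mol for the 4-cyanophenyl member and +17.5 kcal/mol for the ethyl member.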